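`[H]/N=[C:7](\[O:1]C)[N:5](C)[C:2](=C)C`

The bonds to look at are C2-O1, N5-C2 and C7-O1, in this reaction: `[H]/N=[C:7](\[O:1]C)[N:5](C)[C:2](=C)C>>C=[C:2](C)[O:1]C.C[N:5]=[C:7]=N`. The steps classed with this one are steps that start from one molecule, taken from two public data sets and computed anew; they share one pattern of bonds with it: a carbon-oxygen bond forms, a carbon-nitrogen bond breaks, a carbon-oxygen bond breaks and a carbon-nitrogen single bond becomes a double bond. Of a structure only the changing bonds, and which of them have an atom in common, decide on membership; 10 non-hydrogen atoms is the largest member's size. The starting molecule is built round C7, a carbon whose three neighbours are all heteroatoms. C7 carries a double bond to an unlabelled nitrogen that bears one hydrogen, a single bond to O1 and a single bond to N5. O1 carries a methyl group. N5 is a tertiary nitrogen, with a methyl group as its third neighbour beside C7 and C2. C2 is an alkene carbon with a methyl group and a double bond to a methylene end, and this makes the group on N5 an isopropenyl group. O1 and C2 share no bond in the drawing; they are linked through C7 and N5. In the step, O1 changes partner from C7 to C2: C7-O1 breaks, C2-O1 forms, N5-C2 breaks and N5-C7 rises to a double bond. At the saddle point the reacting atoms form a ring of four atoms: C2, O1, C7 and N5. One molecule gives two. The first is an enol ether, in which C2 now bears O1. The second is a carbodiimide, in which C7 stands between two double bonds, the new one being to N5. B3LYP-D3(BJ)/def2-SVP, gas phase, for energies, geometries and harmonic frequencies alike; in this class one molecule passes through the saddle point, and both barriers count from the minimum at the reactant end of the path. The energy that vibrations keep at absolute zero, the zero-point energy, differs between starting point and saddle point: that difference is added to the electronic barrier. For this step the calculation gives 79.0 kcal/mol in electronic energy and 74.5 kcal/mol with zero-point energy: its correction is -4.5 kcal/mol. 134 steps of the class are counted: their median correction is -3.2 kcal/mol, and four of five run from -4.0 kcal/mol to -2.3 kcal/mol; this step's correction lies under that range. To estimate a further step of this class, take 3.2 kcal/mol off its electronic barrier and expect to be within 0.9 kcal/mol, as for at least four in five counted steps. Applied here the rule yields 75.8 kcal/mol, the calculation 74.5 kcal/mol; that leaves 1.3 kcal/mol, which is outside the margin.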